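`C1CC1[N+:8](=[CH2:5])[O-:3].CO[C:4](C)=[CH2:2]`

Which groups sit on the reacting atoms? In the nitrone, C5 is a methylene end, double-bonded to N8. N8 carries a formal positive charge, the cyclopropyl ring and O3, which carries the formal negative charge. In the alkene, C2 is a bare methylene end, while C4 bears a methoxy group and a methyl group.

What does the drawing ask of these atoms? The reaction is `C1CC1[N+:8](=[CH2:5])[O-:3].CO[C:4](C)=[CH2:2]>>CO[C@:4]1(C)[CH2:5][N:8](C2CC2)[O:3][CH2:2]1`. The step drawn here, read from left to right, is a 1,3-dipolar cycloaddition of a nitrone to an alkene. C5-C4 forms and O3-C2 forms in the same step, while C5-N8 drops to a single bond and C4-C2 drops to a single bond. The product holds a five-membered ring.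

How hard should the step be? From the structures one would expect a fairly reactive nitrone, with no substituent on C5. The forecaster reasoned that O3 would prefer the carbon best able to carry positive character. It judged that joining O3 to C2 should therefore be the less natural pairing. A new quaternary centre at C4 should add further cost at the transition state. The forecaster concluded that these effects should push the barrier up.

How much energy should the step release? The forecaster argued that turning two pi bonds into two sigma bonds should make the step strongly downhill. It reasoned that the quaternary carbon should trim that release.

How high is the saddle point? The level is ωB97M-V/def2-TZVP//B3LYP-D3(BJ)/def2-SVP in the gas phase, the energies are given in electronic energy and a barrier is counted from the separated molecules, unless something else is named. The calculation arrives at a barrier that comes to 23.2 kcal/mol above the separated molecules, in electronic energy at ωB97M-V/def2-TZVP//B3LYP-D3(BJ)/def2-SVP in the gas phase. The blind forecast of 18.0 kcal/mol for the barrier in electronic energy above the separated molecules at ωB97M-V/def2-TZVP//B3LYP-D3(BJ)/def2-SVP in the gas phase came out 5.2 kcal/mol too low.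

What becomes of this climb in other kinds of energy? Zero-point energy comes in with a barrier that comes to 24.4 kcal/mol above the separated molecules, in electronic energy with zero-point energy at ωB97M-V/def2-TZVP//B3LYP-D3(BJ)/def2-SVP in the gas phase.

The enthalpy of activation is the heat content of the saddle point minus that of the separated molecules, with vibrational and thermal terms included. Here the calculation has a barrier that comes to 23.8 kcal/mol above the separated molecules, in enthalpy at ωB97M-V/def2-TZVP//B3LYP-D3(BJ)/def2-SVP in the gas phase.

Free energy brings a barrier that comes to 37.3 kcal/mol above the separated molecules, in free energy (harmonic, 1 atm) at ωB97M-V/def2-TZVP//B3LYP-D3(BJ)/def2-SVP in the gas phase. The treatment of the low modes gives a barrier that comes to 37.9 kcal/mol above the separated molecules, in free energy (low modes after Grimme, 1 atm) at ωB97M-V/def2-TZVP//B3LYP-D3(BJ)/def2-SVP in the gas phase. A change of standard state gives a barrier that comes to 35.4 kcal/mol above the separated molecules, in free energy (harmonic, 1 M) at ωB97M-V/def2-TZVP//B3LYP-D3(BJ)/def2-SVP in the gas phase. Both changes at once leave a barrier that comes to 36.0 kcal/mol above the separated molecules, in free energy (low modes after Grimme, 1 M) at ωB97M-V/def2-TZVP//B3LYP-D3(BJ)/def2-SVP in the gas phase.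

What do other methods say on the same geometries? With the saddle point and the minima on both sides kept as optimised at B3LYP-D3(BJ)/def2-SVP, the barrier in electronic energy above the separated molecules in the gas phase comes to 18.0 kcal/mol at B3LYP-D3(BJ)/def2-SVP, 22.1 kcal/mol at M06-2X/6-311+G(d,p), 24.3 kcal/mol at M06-2X/def2-TZVP, 24.7 kcal/mol at ωB97X-D/def2-TZVP and 23.2 kcal/mol at ωB97M-V/def2-TZVP. Three comparisons with the level of the geometry can be drawn. Going from B3LYP-D3(BJ)/def2-SVP to M06-2X/6-311+G(d,p)//B3LYP-D3(BJ)/def2-SVP, in electronic energy in the gas phase, raises the barrier, counted from the separated molecules, by 4.1 kcal/mol. In the same way, going from B3LYP-D3(BJ)/def2-SVP to M06-2X/def2-TZVP//B3LYP-D3(BJ)/def2-SVP, in electronic energy in the gas phase, raises the barrier, counted from the separated molecules, by 6.3 kcal/mol. Likewise, going from B3LYP-D3(BJ)/def2-SVP to ωB97X-D/def2-TZVP//B3LYP-D3(BJ)/def2-SVP, in electronic energy in the gas phase, raises the barrier, counted from the separated molecules, by 6.7 kcal/mol.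

Where does the step lead? The calculation ends on a reaction energy that comes to -27.5 kcal/mol between the separate, relaxed molecules of the two sides, in electronic energy at ωB97M-V/def2-TZVP//B3LYP-D3(BJ)/def2-SVP in the gas phase. The blind forecast of -27.0 kcal/mol for the reaction energy in electronic energy between the separate, relaxed molecules of the two sides at ωB97M-V/def2-TZVP//B3LYP-D3(BJ)/def2-SVP in the gas phase came out 0.5 kcal/mol too high, which counts as a hit. The path itself spans a reaction energy that comes to -18.4 kcal/mol between the minima at the two ends of the path, in electronic energy at ωB97M-V/def2-TZVP//B3LYP-D3(BJ)/def2-SVP in the gas phase. The geometry's own level has a reaction energy that comes to -12.8 kcal/mol between the minima at the two ends of the path, in electronic energy at B3LYP-D3(BJ)/def2-SVP in the gas phase.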